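`Fc1c(F)c(F)c([C:5]#[N+:7][S-:2])c(F)c1F.C[C:9]#[C:1]C=O`

Bonds to make: C5-C9 and S2-C1. Bonds to cut: none as drawn. The step on the page, for my own reference: `Fc1c(F)c(F)c([C:5]#[N+:7][S-:2])c(F)c1F.C[C:9]#[C:1]C=O>>C[c:9]1[c:5](-c2c(F)c(F)c(F)c(F)c2F)[n:7][s:2][c:1]1C=O`. The step drawn here, read from left to right, is a 1,3-dipolar cycloaddition of a nitrile sulfide to an alkyne.

Reading the left side. In the sulfur compound, a benzene ring carrying five fluorines hangs on C5, C5 is triple-bonded to N7, and N7 is bonded to S2. N7 carries a formal plus, S2 a formal minus. The chain of C5, N7 and S2 has two ends, C5 and S2, and those are the atoms that take the new bonds. In the other molecule, C9 and C1 are joined by a triple bond; C9 bears a methyl group and C1 bears an aldehyde group. The pairing as drawn: C5 goes to the methyl-bearing carbon C9, and S2 goes to the aldehyde-bearing carbon C1.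

The right side holds a five-membered ring with one nitrogen and one sulfur. Walking round it gives S2, N7, C5, C9, C1 and back to S2. The fluorinated benzene ring stays on C5, the methyl group on C9 and the aldehyde group on C1, and the link between N7 and S2 is there on both sides. C5-N7 and C9-C1 are both drawn triple on the left; on the right both are ring bonds.

Numbers now, and two conventions to keep straight. Energies are given in electronic energy at B3LYP-D3(BJ)/def2-SVP in the gas phase, unless something else is named, and a barrier is counted from the complex of the two partners. Charges are IAO charges and bond orders are Wiberg bond orders in the IAO basis.

Along the path, the atom pairs to watch are C5 with C9 and S2 with C1. 3% into the stretch of the path in which the bonds change, the electronic energy at B3LYP-D3(BJ)/def2-SVP in the gas phase stands at 5.9 kcal/mol above the complex of the two partners; C5-C9 is 2.81 Å long (bond order 0.05), S2-C1 is 2.78 Å long (0.09).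

Where does the transition state lie? The transition state lies at 26% of the stretch of the path in which the bonds change. And how far have the two forming bonds come there in bond order? The two forming bonds have made 17% of their change in bond order at the transition state, on average: by that measure (under 40% early, over 60% late) it is early; where it lies on the way, in per cent of the stretch, is another measure. How high is that point? The calculation gives a barrier in electronic energy above the complex of the two partners at B3LYP-D3(BJ)/def2-SVP in the gas phase that comes to 8.8 kcal/mol. Beside it stands a barrier in electronic energy above the complex of the two partners at ωB97M-V/def2-TZVP//B3LYP-D3(BJ)/def2-SVP in the gas phase that comes to 9.6 kcal/mol. Along the path the bonds change in one stage.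

Back to C5-C9 and S2-C1 once more. 49% into the stretch of the path in which the bonds change, the electronic energy at B3LYP-D3(BJ)/def2-SVP in the gas phase stands at 0.9 kcal/mol above the complex of the two partners; C5-C9 is 2.13 Å long (bond order 0.50), S2-C1 is 2.36 Å long (0.53).

The point at 49% of that stretch is not the path's end: its energy stands 77.8 kcal/mol above the minimum at the product end of the path. For the step as drawn, the calculation has a reaction energy of -76.9 kcal/mol in electronic energy between the minima at the two ends of the path at B3LYP-D3(BJ)/def2-SVP in the gas phase. On the same geometries the more reliable ωB97M-V/def2-TZVP gives this step a reaction energy of -88.8 kcal/mol.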